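What can be read off the drawing alone? Here is the step: `CC(C)(C)[C:1]1=[CH:4]C[CH:9]=[CH:2]1.FC[CH:5]=[O:7]>>CC(C)(C)[C:1]1=[CH:2][C@@H:9]2C[C@H:4]1[O:7][C@H:5]2CF`. On seeing the structures the forecaster thought the carbonyl the electron-poor partner. It reasoned that the fluoromethyl group pulled density from the carbonyl and made C5 the better acceptor.

What does the drawing itself fix? A ring of five carbons carries a tert-butyl group on C1, and its two carbon-carbon double bonds end at C4 and C9. Two bonds form: C9-C5 and C4-O7. C5-O7, C1-C4 and C9-C2 drop to single bonds, C2-C1 rises to a double bond, and a six-membered ring closes across the old five-membered one. The step drawn here, read from left to right, is a hetero-Diels-Alder reaction of a diene with a heterodienophile. Partner A is `CC(C)(C)[C:1]1=[CH:4]C[CH:9]=[CH:2]1`, which bears C1, C2, C4 and C9, and partner B is `[O:7]=[CH:5]CF`, which bears C5 and O7.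

What should the two new bonds look like at the saddle point? The forecaster reasoned that C5 was the most electrophilic site. It judged C9 to be the most accessible nucleophilic site, remote from the tert-butyl group. From those two thoughts it expected C9-C5 to run ahead and to be markedly shorter than the forming carbon-oxygen bond. The oxygen was thought to be the poorer partner in this early bonding. The forecaster expected the tert-butyl group next to C4 to discourage close approach there, so C4-O7 should stay long.

How high should the barrier be? The forecaster reasoned that an uncatalysed aldehyde carbonyl was a weak partner even when fluorinated. It expected only limited help from the ring, and it inferred the height of the barrier from that weakness. And where should the saddle point stand on the path? The forecaster pictured the forming bonds as partly made and the diene as only partly pyramidalised. It concluded that the transition state should be central.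

Each of these claims needs its own number, and the distances come first. For the carbon-carbon bond the calculation finds a C9-C5 distance of 1.93 Å at the transition state. The forecast of 2.05 Å for C9-C5 is 0.12 Å longer than the calculated value and counts as a hit. The carbon-oxygen bond is the next thing to check, and the optimised structure has a C4-O7 distance of 2.15 Å. The forecast of 2.35 Å for C4-O7 is 0.20 Å longer than the calculated value. A distance needs a yardstick, and the finished bonds supply one: a C9-C5 distance of 1.56 Å at the product end of the path and a C4-O7 distance of 1.46 Å.

A distance alone says nothing on how much bonding is present, so the next thing to ask for is a bond order. Bond orders are Wiberg bond orders in the IAO basis, at B3LYP-D3(BJ)/def2-SVP. The saddle point has C9-C5 with a bond order of 0.53 at the transition state and C4-O7 with a bond order of 0.30. What has happened meanwhile to the bonds already present? The ring shows C2-C1 with a bond order of 1.43, C9-C2 with a bond order of 1.31 and C1-C4 with a bond order of 1.41, and the carbonyl shows C5-O7 with a bond order of 1.39. How far has each new bond come? C9-C5 stands at 55% of its change in bond order, and C4-O7 stands at 33% of its change in bond order. Where does that place the saddle point on the path? On average the two forming bonds stand at 44% of their change in bond order. The blind forecast that the transition state would be central holds: this is a central transition state.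

What does it cost to reach that point? What follows is electronic energy at ωB97M-V/def2-TZVP on geometries from B3LYP-D3(BJ)/def2-SVP in the gas phase, with each barrier counted from the separated molecules, wherever nothing else is named. The path computed for this step runs through the exo saddle point, though the endo one is lower in energy. Which pair of frontier orbitals stands closer? The gap from the HOMO of partner B to the LUMO of partner A at B3LYP-D3(BJ)/def2-SVP, 7.1 eV, is larger than the gap from the HOMO of partner A to the LUMO of partner B at B3LYP-D3(BJ)/def2-SVP, 4.6 eV. The two levels of the closer pair are the HOMO of partner A at -5.9 eV at B3LYP-D3(BJ)/def2-SVP and the LUMO of partner B at -1.3 eV at B3LYP-D3(BJ)/def2-SVP.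

Reshaping each molecule has a price: the electronic distortion energy of partner A at B3LYP-D3(BJ)/def2-SVP in the gas phase, 22.1 kcal/mol, is larger than that of partner B, 17.6 kcal/mol. Against that cost stands an electronic interaction energy of -26.9 kcal/mol between the two distorted partners at the transition state at B3LYP-D3(BJ)/def2-SVP in the gas phase. The 22.1 kcal/mol of electronic energy to distort partner A, the 17.6 kcal/mol of electronic energy to distort partner B and the electronic interaction energy of -26.9 kcal/mol between them add up to the barrier of 12.8 kcal/mol in electronic energy above the separated molecules at B3LYP-D3(BJ)/def2-SVP in the gas phase.

What separates the two ends of the path? The whole step comes with a reaction energy that comes to -16.1 kcal/mol between the separate, relaxed molecules of the two sides, in electronic energy at ωB97M-V/def2-TZVP//B3LYP-D3(BJ)/def2-SVP in the gas phase. Now the height itself. The climb comes out as a 17.7 kcal/mol barrier above the separated molecules, in electronic energy at ωB97M-V/def2-TZVP//B3LYP-D3(BJ)/def2-SVP in the gas phase. The blind forecast of 21.0 kcal/mol for the barrier in electronic energy above the separated molecules at ωB97M-V/def2-TZVP//B3LYP-D3(BJ)/def2-SVP in the gas phase lies 3.3 kcal/mol over the calculated value.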